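Which atoms make up the ring in which the bonds change in `CC(C)/[CH:2]=[S+:3]/[O-:9].Fc1ccc([C:7]#[CH:1])cc1>>CC(C)[C@@H:2]1[S:3][O:9][CH:1]=[C:7]1c1ccc(F)cc1`?

Let us take it patiently, from the atoms themselves. At the saddle point the reacting atoms form a ring of five, running C2, S3, O9, C1, C7 around it. The step drawn here, read from left to right, is a 1,3-dipolar cycloaddition of a sulfine (a thiocarbonyl oxide) to an alkyne.

Start with the left-hand molecule, the sulfine. C2 bears one hydrogen and an isopropyl group, and a double bond joins it to S3. S3 carries a formal positive charge and is singly bonded to O9, which carries a formal negative charge. These three atoms make a chain with C2 and O9 as its ends.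

The right-hand molecule is a terminal alkyne. C1 bears one hydrogen, C7 bears a phenyl ring, and a triple bond joins C7 and C1. The phenyl ring carries a fluorine para to C7. The alkyne brings two atoms to the ring of reacting atoms, and the sulfine brings three.

Now pair the ends of the chain with the ends of the alkyne, as the drawing does. Two bonds form. C2-C7 forms between the sulfine carbon and the alkyne carbon that bears the aryl ring. O9-C1 forms between the oxygen and the alkyne carbon that bears hydrogen. C2-S3 drops to a single bond, and C7-C1 drops to a double bond. S3-O9 is drawn as a single bond on both sides of the arrow.

In the product, a neutral five-membered ring, C2 is a stereocentre with its hydrogen and isopropyl group, S3 and O9 stand uncharged, and C1 and C7 keep their hydrogen and aryl ring across the ring double bond.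

B3LYP-D3(BJ)/def2-SVP, gas phase, for energies, geometries and harmonic frequencies alike; in this class two molecules meet at the saddle point, and both barriers count from the separated molecules. The energy that vibrations keep at absolute zero, the zero-point energy, differs between starting point and saddle point: that difference is added. This reaction's barrier: 10.3 kcal/mol in electronic energy, 11.2 kcal/mol with zero-point energy; the correction is +0.9 kcal/mol. 615 reactions counted for the class: a median correction of +1.0 kcal/mol, four in five between +0.7 kcal/mol and +1.3 kcal/mol. For a further reaction of the class: its electronic barrier plus 1.0 kcal/mol, margin 0.3 kcal/mol: enough in at least four of five counted reactions. For this reaction the sum is 11.3 kcal/mol, the computed barrier 11.2 kcal/mol: a gap of 0.1 kcal/mol, inside the margin. Oxidised sulfur needs a larger basis than def2-SVP. This step's electronic barrier is better taken from ωB97M-V/def2-TZVP, which on the same geometries gives 21.7 kcal/mol.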